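The bonds to make and to break can be read from the drawn reaction, `[H]/N=[CH:7]\[NH:6]C.CO[C:4](C)=[CH2:9]>>[H]/N=[CH:7]\[CH2:9][C:4](C)(OC)[NH:6]C`: C9-C7 and C4-N6 form, N6-C7 breaks, and C4-C9 drops to a single bond. On the left, C7 carries the imine nitrogen and, through a single bond, N6 with its methyl group. In the partner, C4 holds a methyl group and a methoxy group and is double-bonded to the methylene end C9. On the right, C7 keeps its imine nitrogen and is joined to C9, while C4 keeps both of its groups and now carries N6. So the two carbons of the old double bond end up between N6 and C7, as if the alkene had been slotted into a bond of the starting molecule.

All of these changes belong to one step. Its saddle point was found at B3LYP-D3(BJ)/def2-SVP in the gas phase, and there the reacting atoms C4, C9, C7 and N6 form a ring of four atoms. The saddle point and the minima on both sides were optimised at that level, the geometry's own; each further level named here is a single point on those optimised structures.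

Anyone planning around this step has two questions. How high is the barrier at the geometry's own level? And what number does each further level give for it?

For the bookkeeping, barriers are counted from the separated molecules; unless something else is named they are given in electronic energy, in the gas phase, at B3LYP-D3(BJ)/def2-SVP. The calculation puts this step at a barrier in electronic energy above the separated molecules at B3LYP-D3(BJ)/def2-SVP in the gas phase that comes to 55.3 kcal/mol.

Now the other levels, one at a time. The nearest by name comes next, with the same basis set as the geometry's own level. It returns a barrier in electronic energy above the separated molecules at B3LYP/def2-SVP//B3LYP-D3(BJ)/def2-SVP in the gas phase that comes to 62.4 kcal/mol. Set against B3LYP-D3(BJ)/def2-SVP, B3LYP/def2-SVP//B3LYP-D3(BJ)/def2-SVP raises the barrier, counted from the separated molecules, by 7.1 kcal/mol, both in electronic energy in the gas phase.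

Then come two levels that share a basis set of their own, a different one from the geometry's. The first of the pair returns a barrier in electronic energy above the separated molecules at M06-2X/def2-TZVP//B3LYP-D3(BJ)/def2-SVP in the gas phase that comes to 60.5 kcal/mol. Set against B3LYP-D3(BJ)/def2-SVP, M06-2X/def2-TZVP//B3LYP-D3(BJ)/def2-SVP raises the barrier, counted from the separated molecules, by 5.2 kcal/mol, both in electronic energy in the gas phase.

The second of the pair comes with a barrier in electronic energy above the separated molecules at ωB97M-V/def2-TZVP//B3LYP-D3(BJ)/def2-SVP in the gas phase that comes to 59.3 kcal/mol. Set against B3LYP-D3(BJ)/def2-SVP, ωB97M-V/def2-TZVP//B3LYP-D3(BJ)/def2-SVP raises the barrier, counted from the separated molecules, by 4.0 kcal/mol, both in electronic energy in the gas phase.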